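`C[CH:6]=[O:2].N#C[N:7]=[CH2:3]`

What has to be known about this step, and which number settles each point? Begin with the ring of five atoms in which the bonds change: C6, H6, N7, C3 and O2. The two partners are `C[CH:6]=[O:2]`, an aldehyde whose carbonyl carbon C6 carries H6 and is double-bonded to O2, and `N#C[N:7]=[CH2:3]`, in which N7 carries a cyano group and is double-bonded to the methylene carbon C3. The product is `C/[C-:6]=[O+:2]/[CH2:3][NH:7]C#N`. Reading the drawn structures against each other gives the list of changes. O2-C3 forms, and this bond ties the two molecules into one chain. H6-N7 forms. C6-H6 breaks. C3-N7 drops to a single bond. In the product as drawn, C6 bears a formal negative charge and O2 a formal positive one, and the former H6 now stands on N7.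

A list of changes says nothing about sequence or cost, and a sceptic wants both. Where do the atoms of the ring stand at the reactant end of the path? Where on the path is the transition state, and what do the three bonds look like there? Does H6 leave C6 as it arrives at N7, or are these separate events? How high is the barrier, and does a second method give a different figure?

Two conventions are needed to make any answer readable. On energies, barriers are counted from the complex of the two partners; unless something else is named they are given in electronic energy, in the gas phase, at B3LYP-D3(BJ)/def2-SVP. On bonding, by bond order is meant the Wiberg bond order in the IAO basis, by charge the IAO charge.

Take the reactant end. The things to look at are the two gaps that must close, from O2 to C3 and from H6 to N7, and the bond that still holds H6 on C6. In the calculation, at 1% of the stretch of the path in which the bonds change the electronic energy at B3LYP-D3(BJ)/def2-SVP in the gas phase is 4.4 kcal/mol above the complex of the two partners, with H6-N7 at 2.21 Å (bond order 0.02), O2-C3 at 2.18 Å (0.15), C6-H6 at 1.12 Å (0.88).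

Next, the top of the path. The same three distances are worth reading again, with an eye on where H6 sits between its two neighbours. The computed path shows that at 63% of that stretch the energy is 40.2 kcal/mol, with H6-N7 at 1.20 Å (bond order 0.51), O2-C3 at 1.60 Å (0.73), C6-H6 at 1.52 Å (0.39).

The question of the hydrogen transfer can then be put directly: is the loss of H6 from C6 one event with its capture by N7? Followed over the whole stretch, along the path H6-N7 and C6-H6 change together.

That leaves the height. The path's own top corresponds to a barrier in electronic energy above the complex of the two partners at B3LYP-D3(BJ)/def2-SVP in the gas phase that comes to 40.2 kcal/mol. A single-point check on the same geometries yields a barrier in electronic energy above the complex of the two partners at ωB97M-V/def2-TZVP//B3LYP-D3(BJ)/def2-SVP in the gas phase that comes to 39.8 kcal/mol.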